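Read the groups around the reacting atoms straight off the drawing: `[H]/N=[C:7](/C)[NH2:8].N/[N:3]=[CH:1]/O>>[H]/N=[C:7](/C)[N:3](N)[CH:1](O)[NH2:8]`. The steps classed with this one are steps that start from two molecules, taken from a public data set and computed anew; they share one pattern of bonds with it: two carbon-nitrogen bonds form, a carbon-nitrogen bond breaks and a carbon-nitrogen double bond becomes a single bond. For the class it counts which bonds change and which of them share an atom, nothing else in the molecules; no member has more than 10 non-hydrogen atoms.

What sits on C7 in the left-hand molecule? You find a methyl group, an imine nitrogen with one hydrogen, and the amino nitrogen N8 with two hydrogens. And in the right-hand molecule? There C1 bears one hydrogen and a hydroxyl group, and a double bond joins it to N3. The neighbour of N3 on its other side is an amino group, and N3 has no hydrogen of its own.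

Now, which atoms change partners? You can work that out by comparing the two sides of the arrow. The amino nitrogen N8 leaves C7: C7-N8 breaks. It ends up on C1, and N8-C1 is a new bond. What does C7 take on in its place? It takes N3, and C7-N3 is the second new bond. C1-N3 drops to a single bond. At the saddle point, C7, N8, C1 and N3 form a ring of four atoms.

What is new in the product? The two molecules are now one. C1 carries four single bonds, to hydrogen, hydroxyl oxygen, N8 and N3, and N3 carries three, to its amino group, C1 and C7.

The two barriers told here count from the separated molecules; in this class two molecules meet at the saddle point; all at B3LYP-D3(BJ)/def2-SVP, geometries and harmonic frequencies too, as ideal gases at 298.15 K and 1 atm each. To the electronic barrier are added the changes in zero-point energy and thermal enthalpy and the entropy term, which is minus the temperature times the change in entropy. This step's barrier: 52.1 kcal/mol in electronic energy, 65.9 kcal/mol in free energy; the correction is +13.8 kcal/mol. +13.3 kcal/mol is the entropy term by itself: where two molecules moved and turned freely, one unit does so at the saddle point, and the rest has become vibration. 102 steps of the class are counted: their median correction is +13.9 kcal/mol, and four of five run from +12.0 kcal/mol to +15.1 kcal/mol; this step's correction lies inside that range. For a further step of the class: its electronic barrier plus 13.9 kcal/mol, margin 1.9 kcal/mol: enough in at least four of five counted steps. 52.1 kcal/mol plus 13.9 kcal/mol makes 66.0 kcal/mol; computed: 65.9 kcal/mol; the gap, 0.1 kcal/mol, lies inside the margin.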